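Student: In this step, which bonds change between which atoms, and what do I allow for on the barrier of a next step of its kind?

Tutor: Let us take it slowly, and start with what the drawing puts on and next to the reacting atoms: `C[Si](C)(C)CC[CH2:2][C:8](=O)[CH:4]=[N+:5]=[N-:9]>>C[Si](C)(C)CC[CH2:2][CH:4]=[C:8]=O.[N:5]#[N:9]`. As drawn, from left to right, this step is a Wolff rearrangement.

On the left stands one molecule, a diazo ketone with an open chain. C8 is the carbonyl carbon: it carries its oxygen and has two carbon neighbours, C2 and C4. C2 is a methylene group with two hydrogens, and it starts the chain that leads away from the carbonyl group. Beyond C2 come two further methylene groups, and then a silicon atom bearing three methyl groups. C4, on the other side of C8, carries one hydrogen and the diazo group. N5 is the inner nitrogen of that group, with the formal positive charge, and N9 is the terminal nitrogen, with the formal negative charge.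

Now read the changes off the labels. Two bonds break: C2-C8 and C4-N5. One bond forms: C2-C4. The chain, with C2 at its head, passes from the carbonyl carbon to its neighbour. C8-C4 rises to a double bond. N5-N9, drawn double on the left, is drawn triple on the right, in a separate molecule of dinitrogen. The other product is a ketene: C4 now bears its hydrogen, the chain through C2 and a double bond to C8, and C8 bears two double bonds, to C4 and to oxygen. C2 keeps its two hydrogens, and the silicon group stands on the chain unchanged in both drawings.

Both barriers are electronic energies in the gas phase, counted from the reactant at its lowest located minimum, on geometries from B3LYP-D3(BJ)/def2-SVP. At M06-2X/def2-TZVP this step's barrier is 37.8 kcal/mol, at ωB97M-V/def2-TZVP 33.6 kcal/mol: a move by -4.2 kcal/mol. The 101 steps of its class computed alike show -4.0 kcal/mol in the median for that change, eight of ten between -4.3 kcal/mol and -3.7 kcal/mol: this step lies inside that span. A next step of this class computed alike: its barrier at M06-2X/def2-TZVP plus the class's median, give or take 0.3 kcal/mol, is what to expect at ωB97M-V/def2-TZVP: it held in eight of ten or more of these steps. For this step too the sum came within the allowance: 33.8 kcal/mol, 0.2 kcal/mol from its barrier at ωB97M-V/def2-TZVP; with nothing added the two barriers lie 4.2 kcal/mol apart; this step is itself among the 101 steps counted.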